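The ring in which the bonds change has five atoms, and the reaction as drawn names them: `COC(=O)C[N:4]=[N+:2]=[N-:1].CCC[CH:3]=[CH2:7]>>CCC[C@H:3]1[N:1]=[N:2][N:4](CC(=O)OC)[CH2:7]1`. Three of the five are the nitrogens of the azide: N4, which is bonded to a methylene carbon that carries the ester group, then the central N2, then the terminal N1. The other two are the alkene carbons: C7 is the terminal methylene end of the double bond, and C3 is the inner end, which bears the propyl chain.

Two bonds form. N4-C7 joins the nitrogen on the ester side to the methylene end of the alkene, and N1-C3 joins the terminal nitrogen to the carbon with the propyl chain. C7-C3 drops to a single bond, and N4-N2 drops to a single bond. The product as drawn is a five-membered ring of three nitrogens in a row and two carbons, with the ester side chain on N4 and the propyl chain on C3.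

The step drawn here, read from left to right, is a 1,3-dipolar cycloaddition of an azide to an alkene.

Three things are open: where the transition state lies, how high the barrier stands, and how far the bond changes have come at that point. Unless the sentence names something else, read every energy as electronic energy at B3LYP-D3(BJ)/def2-SVP in the gas phase and every barrier as measured from the complex of the two partners. By bond order is meant the Wiberg bond order in the IAO basis, by charge the IAO charge.

The atoms to watch are N4 and C7 on one side of the ring, N1 and C3 on the other. Where do N4-C7 and N1-C3 stand on the way up? 25% of the way along the stretch of the path in which the bonds change, the electronic energy at B3LYP-D3(BJ)/def2-SVP in the gas phase lies 16.7 kcal/mol above the complex of the two partners; N4-C7 measures 2.35 Å (bond order 0.15), N1-C3 measures 2.38 Å (0.15).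

The summit of the climb comes next, with N4, N2, N1, C3 and C7 as its ring. Where does the transition state lie? The transition state is reached at 43% of the stretch of the path in which the bonds change.

How high does it stand? The climb comes out as a 19.5 kcal/mol barrier in electronic energy above the complex of the two partners at B3LYP-D3(BJ)/def2-SVP in the gas phase; beside it stands a 23.6 kcal/mol barrier in electronic energy above the complex of the two partners at ωB97M-V/def2-TZVP//B3LYP-D3(BJ)/def2-SVP in the gas phase.

How far have the bond changes come at the transition state? Judged by how far the bond changes have come at the transition state, 34% on average (under 40% early, over 60% late), the transition state is early; the per cent of the stretch says where it lies on the way, which is another measure. The path runs in one stage.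

What do N4-C7 and N1-C3 show on the way down from the summit? 76% of the way along the stretch of the path in which the bonds change, the electronic energy at B3LYP-D3(BJ)/def2-SVP in the gas phase lies 5.8 kcal/mol above the complex of the two partners; N4-C7 measures 1.82 Å (bond order 0.74), N1-C3 measures 1.82 Å (0.75). At 76% of that stretch the path is not yet at its end: the energy there lies 29.8 kcal/mol above the minimum at the product end of the path. The step has a reaction energy of -24.0 kcal/mol in electronic energy between the minima at the two ends of the path at B3LYP-D3(BJ)/def2-SVP in the gas phase.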